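Which bonds change in `c1ccc(OC[CH2:4][N+:8]#[C-:2])cc1>>c1ccc(OC[CH2:4][C:2]#[N:8])cc1`, and how high is the barrier of this step?

C4-C2 has to form and C4-N8 has to break. The step drawn here, read from left to right, is a rearrangement of an isocyanide to a nitrile. The reactant `[C-:2]#[N+:8][CH2:4]COc1ccccc1` is built from a phenyl ring, an ether oxygen and a two-carbon chain. The oxygen joins the ring to a methylene carbon that carries no label, and that carbon is bonded to C4, the second methylene carbon of the chain. C4 bears two hydrogens, the unlabelled methylene carbon and N8. N8 carries a formal positive charge and has two neighbours, C4 and C2. C2 carries a formal negative charge, has N8 as its one neighbour and is the terminal atom of the isocyanide group. N8 and C2 are joined by a triple bond, and this triple bond is drawn on both sides of the arrow. The two formal charges of the reactant balance, and the molecule is neutral overall. Three atoms take part in the change: C4, C2 and N8. The phenyl ring, the oxygen and the unlabelled methylene carbon are drawn unchanged on the right. One bond forms and one bond breaks, both of them at C4, which keeps its two hydrogens and its neighbour in the chain. In the product `[N:8]#[C:2][CH2:4]COc1ccccc1`, C4 bears C2 in place of N8, C2 has C4 and N8 as its neighbours, and N8 is now the terminal atom. Neither atom carries a formal charge there, and the chain ends in a cyano group.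

Both barriers are electronic energies in the gas phase, counted from the reactant at its lowest located minimum, on geometries from B3LYP-D3(BJ)/def2-SVP. At B3LYP-D3(BJ)/def2-SVP this step's barrier is 43.9 kcal/mol, at B3LYP-D3(BJ)/def2-TZVP 40.5 kcal/mol: a move by -3.4 kcal/mol. That move has a median of -2.8 kcal/mol in its class (192 steps computed alike) and runs from -3.4 kcal/mol to -2.5 kcal/mol in eight of ten: this step lies at the lower edge of that span. The barrier at B3LYP-D3(BJ)/def2-SVP with the class's median added came within 0.6 kcal/mol of the barrier at B3LYP-D3(BJ)/def2-TZVP in eight of ten or more of these steps: allow for as much on a next step of the class. Tried on this step: 41.1 kcal/mol expected, 40.5 kcal/mol found at B3LYP-D3(BJ)/def2-TZVP: off by 0.6 kcal/mol, inside the allowance.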